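My starting point is the frontier orbitals of two reagents, where partner A is `COC(=O)C[C:6]#[N+:1][S-:3]`, which bears N1, S3 and C6, and partner B is `[CH2:4]=[O:2]`, which bears O2 and C4. The calculation places the HOMO of partner A at -5.8 eV at B3LYP-D3(BJ)/def2-SVP and the LUMO of partner A at -0.6 eV at B3LYP-D3(BJ)/def2-SVP. Across from them stand the HOMO of partner B at -7.4 eV at B3LYP-D3(BJ)/def2-SVP and the LUMO of partner B at -1.3 eV at B3LYP-D3(BJ)/def2-SVP. Which pairing of a filled orbital on one reagent with an empty orbital on the other lies closer in energy? Here, the gap from the HOMO of partner B to the LUMO of partner A at B3LYP-D3(BJ)/def2-SVP, 6.8 eV, is larger than the gap from the HOMO of partner A to the LUMO of partner B at B3LYP-D3(BJ)/def2-SVP, 4.6 eV.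

Now the step itself, as drawn: `COC(=O)C[C:6]#[N+:1][S-:3].[CH2:4]=[O:2]>>COC(=O)C[C:6]1=[N:1][S:3][O:2][CH2:4]1`. The step drawn here, read from left to right, is a 1,3-dipolar cycloaddition of a nitrile sulfide to a carbonyl group. This way round is one of two ways in which these two partners could add; calculation alone does not settle which way such partners take in an experiment.

Reading the drawing, two bonds form, C6-C4 and S3-O2. C4-O2 drops to a single bond, and C6-N1 is drawn triple on the left and double on the right. The product is drawn with a five-membered ring. In partner A, sulfur carries the formal negative charge and nitrogen the formal positive charge. C6 bears a methylene group, and that methylene leads on to the ester group. C4 is a plain methylene end with only hydrogens on it.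

By bond order is meant the Wiberg bond order in the IAO basis, by charge the IAO charge, at B3LYP-D3(BJ)/def2-SVP. How long are the new bonds at the transition state, and how far has each come? The optimised structure has C6-C4 at 1.98 Å and S3-O2 at 2.53 Å at the transition state. The product end of the path has a C6-C4 distance of 1.52 Å at the product end of the path and an S3-O2 distance of 1.73 Å. In terms of progress, C6-C4 stands at 43% of its change in bond order at the transition state, and S3-O2 stands at 29% of its change in bond order. For the bonds already present in the partners, the same structure has a C6-N1 bond order of 2.04 and a C4-O2 bond order of 1.59. Where does this place the saddle point along the reaction? Here, this is an early transition state, and the path has a single stage.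

Where does charge shift on the way up? On the sulfur end, the path runs from a charge of -0.12 e on S3 at the reactant end of the path to a charge of 0.21 e on S3 at the transition state. On the oxygen end, it runs from a charge of -0.37 e on O2 at the reactant end of the path to a charge of -0.43 e on O2 at the transition state.

How high is the climb, and where does the step end? For the energies, unless something else is named, an energy here is an electronic energy at ωB97M-V/def2-TZVP on geometries from B3LYP-D3(BJ)/def2-SVP in the gas phase and a barrier is counted from the complex of the two partners. The calculation finds a 20.5 kcal/mol barrier above the complex of the two partners, in electronic energy at ωB97M-V/def2-TZVP//B3LYP-D3(BJ)/def2-SVP in the gas phase. The path closes with a -26.3 kcal/mol reaction energy between the minima at the two ends of the path, in electronic energy at ωB97M-V/def2-TZVP//B3LYP-D3(BJ)/def2-SVP in the gas phase.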